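`c1(ccccc1)-c1noc(c1C(=O)N(C[CH:7]=[CH2:2])c1[c:5]c(C)c(C(C)C)cc1)C`

The bonds to name here are C7-C5 and C2-C7, in the reaction as drawn: `c1(ccccc1)-c1noc(c1C(=O)N(C[CH:7]=[CH2:2])c1[c:5]c(C)c(C(C)C)cc1)C>>c1ccccc1-c1c(c(C)on1)C(=O)N1C[C@@H:7]([c:5]2c1ccc(C(C)C)c2C)[CH2:2]`. What happens here is an attack of an aryl radical on an allyl group that makes a five-membered ring. C7-C5 forms between the ring carbon C5, which carries the radical in the reactant, and C7, the inner carbon of the allyl double bond. C2-C7 drops to a single bond, and C2 becomes a methylene end carrying the radical in the product. As drawn, no bond breaks outright.

Now the neighbours. C5 sits between the ring carbon that bears nitrogen and the ring carbon that bears the methyl group, and the isopropyl group sits on the carbon beyond that. C7 is joined to the methylene on nitrogen, and nitrogen also carries the amide carbonyl, so the new ring contains C7, C5, the ring carbon bearing nitrogen, nitrogen and that methylene.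

How close do C7 and C5 come at the transition state? How much has the allyl double bond stretched there? And how high is the climb?

The transition state has C7-C5 measuring 2.30 Å at the saddle point, next to a C2-C7 distance of 1.35 Å in the transition structure. Beside these stand a C2-C7 distance of 1.32 Å at the reactant end and a C2-C7 distance of 1.48 Å at the product end of the path. The new bond comes to a C7-C5 distance of 1.53 Å at the path's product end.

That leaves the height of the step and the energy of the whole change. For the energies, numbers mean gas-phase electronic energy, counted from the minimum on the reactant side. Behind both energies and geometries stands OrbMol v2, a neural network potential. The closure faces a barrier of 2.6 kcal/mol. Over the whole step the calculation gives a reaction energy that comes to -32.8 kcal/mol between the path's two minima. One initial conformer lies behind the barrier. The potential mimics ωB97M-V in def2-TZVPD.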